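How high is the barrier when an aryl group on cationic palladium moves onto acrylonitrile? Here is the step, starting from the aryl palladium alkene complex: `[Pd+:6]<-1<-2(<-[P:5](c3c(cccc3)[P:4]2(C)C)(C)C)(<-[CH2:3]=[CH:1]1C#N)[c:2]1ccc(c(c1)C(N)=O)NC(=O)/C=C/c1ccc(C)cc1>>[Pd+:6]<-1<-2<-3(<-[P:4](c4ccccc4[P:5]3(C)C)(C)C)[C@@H:1]([CH2:3][c:2]32[cH]1cc(NC(=O)/C=C/c1ccc(C)cc1)c(C(=O)N)c3)C#N`. What happens here is the shift of an aryl carbon from cationic palladium to a bound alkene. The metal Pd6 carries the aryl carbon C2 and the alkene C1-C3, and C1 bears a cyano group, while the aryl ring carries an amide and an acylamino chain ending in a methylphenyl group. The source of both energies and geometries is OrbMol v2, a neural network potential. At the start Pd6 bears bis(dimethylphosphino)benzene. The whole is a singly charged cation, treated without a counterion. Just this step of the cycle was calculated. In the drawing C2-C3 forms while Pd6-C3 breaks and Pd6-C2 loosens. At the start the alkene already lies in the plane of the other ligands, and the cost of turning it from an upright form is not counted. At the start C2 stands across Pd6 from P4, at the end C1 from P5; forms with the ligands rearranged were not examined. At the end the ring that moved is held side-on by Pd6, through C2 and a neighbouring carbon, drawn as two arrows.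

The forecaster had the structures, the type of step, the method and a remark on the start, and no number. The forecaster reasoned that the alkene needed no costly rotation before C2 migrated, and that the small, rigid chelate with methyl groups on phosphorus added little hindrance. It judged that the positive charge made the metal electrophilic and that the cyano group lowered the alkene's acceptor orbital, so attack by C2 on the unhindered end C3 looked fairly easy, with the ring turning until its pi system could assist. It expected the metal to end on C1, where the cyano group stabilised the carbon-metal bond. It reasoned that the ring had no ortho substituents and that its amide and acylamino groups left it only mildly electron-rich, which suggested a barrier slightly below that of a simple unactivated alkene. A strong carbon-carbon sigma bond replaced the alkene pi bond and a metal-aryl bond, and the forecaster trimmed the exothermicity for the lack of a true fourth ligand, though the arene contact won back much of that loss. It pictured an early to middling saddle point, with Pd6-C2 stretched only a little, as the metal stayed attached to the migrating carbon.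

Now the calculated path, atom by atom. At the outset C2-C3 is 2.63 Å, at the top 2.09 Å, at the finish 1.52 Å. On C2-C3 in the transition state the forecaster offered 2.00 Å, which is 0.09 Å too short. At the outset Pd6-C2 is 2.07 Å, at the top 2.13 Å. On Pd6-C2 at the transition state the forecaster offered 2.12 Å, which is 0.01 Å too short. Pd6-C3 is 2.33 Å at the outset, 2.32 Å at the top and 2.73 Å at the finish. At the top Pd6-C1 is 2.15 Å, at the finish 2.09 Å. At the top C1-C3 comes to 1.42 Å; it is 1.36 Å at the outset and 1.53 Å at the finish. Pd6-P4 comes to 2.30 Å at the top, against 2.36 Å at the outset and 2.24 Å at the finish. Pd6-P5 passes from 2.26 Å at the outset to 2.29 Å at the top and to 2.35 Å at the finish. OrbMol v2 imitates ωB97M-V/def2-TZVPD; a small network taught at this level on similar steps corrected the electronic energies. On to the energies, which settle the opening question. Gas-phase electronic energy is meant, counted from the starting minimum, except where stated. The answer is a 4.0 kcal/mol barrier in electronic energy. The path was traced from one starting conformer. The guess for the barrier in electronic energy, 14.0 kcal/mol, proved 10.0 kcal/mol too high. The second minimum sits 30.2 kcal/mol below the first in electronic energy. The guess for the end minus the start in electronic energy, -14.0 kcal/mol, lay 16.2 kcal/mol too high. That leaves a return barrier of 34.2 kcal/mol in electronic energy. The thermal terms come from the potential without the correction. Add them in and the step costs 4.4 kcal/mol as the free energy of activation at 298 K and one atmosphere (Grimme's treatment of low modes). In free energy at 298 K the end lies at -27.8 kcal/mol against the start.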